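A: When somebody quotes "the barrier" for this step, which number do they mean?

B: Start with the drawing: `CC(=O)[N-:2]/[N+:7](C)=[N:4]/C.O=[N+]([O-])[CH:1]=[CH2:6]>>CC(=O)[N:2]1[N:7](C)[N:4](C)[C@@H:1]([N+](=O)[O-])[CH2:6]1`. On the three-nitrogen chain, N2 carries the acetyl group and the negative charge, N7 in the middle carries a methyl group and the positive charge, and N4 at the other end carries a methyl group. On the alkene, C1 bears the nitro group and C6 is the methylene end. N4-C1 forms and N2-C6 forms. N4-N7 drops to a single bond, and so does C1-C6. The product contains a five-membered ring. As drawn, from left to right, this step is a 1,3-dipolar cycloaddition of an azimine to an alkene. The transition state has the exo shape.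

How high is that saddle point, then? In which kind of energy do we count, and from which zero? We need one convention to begin with. The setting, unless another is named: electronic energy, ωB97M-V/def2-TZVP//B3LYP-D3(BJ)/def2-SVP, the gas phase, with a barrier measured from the separated molecules. The calculation gives the step a barrier of 5.1 kcal/mol above the separated molecules, in electronic energy at ωB97M-V/def2-TZVP//B3LYP-D3(BJ)/def2-SVP in the gas phase.

Now go from one kind of energy to the next. Zero-point energy is the vibrational energy that every molecule keeps even in its lowest quantum state. With that term included, the step has a barrier of 6.9 kcal/mol above the separated molecules, in electronic energy with zero-point energy at ωB97M-V/def2-TZVP//B3LYP-D3(BJ)/def2-SVP in the gas phase. Enthalpy comes next, with a barrier of 6.1 kcal/mol above the separated molecules, in enthalpy at ωB97M-V/def2-TZVP//B3LYP-D3(BJ)/def2-SVP in the gas phase. For free energy, the step stands at a barrier of 20.7 kcal/mol above the separated molecules, in free energy (harmonic, 1 atm) at ωB97M-V/def2-TZVP//B3LYP-D3(BJ)/def2-SVP in the gas phase. The low-mode treatment gives a barrier of 20.7 kcal/mol above the separated molecules, in free energy (low modes after Grimme, 1 atm) at ωB97M-V/def2-TZVP//B3LYP-D3(BJ)/def2-SVP in the gas phase. The standard state is the final choice, and it brings us to a barrier of 18.8 kcal/mol above the separated molecules, in free energy (low modes after Grimme, 1 M) at ωB97M-V/def2-TZVP//B3LYP-D3(BJ)/def2-SVP in the gas phase.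

So far, every count began at the separated molecules. The two partners also form a complex, and that minimum is a second zero. Counted from there, the step has a barrier of 12.2 kcal/mol above the complex of the two partners, in electronic energy at ωB97M-V/def2-TZVP//B3LYP-D3(BJ)/def2-SVP in the gas phase. The free energy from this zero comes to a barrier of 15.9 kcal/mol above the complex of the two partners, in free energy (harmonic, 1 atm) at ωB97M-V/def2-TZVP//B3LYP-D3(BJ)/def2-SVP in the gas phase. With the low-mode treatment and the molar standard state, the step has a barrier of 14.6 kcal/mol above the complex of the two partners, in free energy (low modes after Grimme, 1 M) at ωB97M-V/def2-TZVP//B3LYP-D3(BJ)/def2-SVP in the gas phase.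

How far apart do the two zeros lie on the level used for the geometries? There, counted from the complex of the two partners the barrier in electronic energy at B3LYP-D3(BJ)/def2-SVP in the gas phase is 10.6 kcal/mol higher than counted from the separated molecules. One caution: in a basis of this size each partner borrows the other's basis functions once the two are close, which lowers the complex and the transition state by a few kcal/mol against the separated molecules (basis-set superposition).

Where does the step lead? The path shows a reaction energy of -29.9 kcal/mol between the minima at the two ends of the path, in electronic energy at B3LYP-D3(BJ)/def2-SVP in the gas phase. The path also shows a reaction energy of -34.6 kcal/mol between the minima at the two ends of the path, in electronic energy at ωB97M-V/def2-TZVP//B3LYP-D3(BJ)/def2-SVP in the gas phase.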